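In `C/[N:5]=[N+:6](\C)[N-:2]c1cccc(F)c1.Br[C:1]#[CH:8]>>C[N:5]1[N:6](C)[N:2](c2cccc(F)c2)[CH:8]=[C:1]1Br` two bonds have to be made: N5-C1, which joins the methyl-bearing end nitrogen to the carbon with the bromine, and N2-C8, which joins the aryl-bearing end nitrogen to the carbon with the hydrogen. Nothing is drawn as breaking outright. In the same step N5-N6 drops to a single bond and C1-C8 drops to a double bond.

Now the partners, as drawn. The first is an open chain of three nitrogens, N5, N6 and N2. N6 is the middle atom, with a formal plus charge and a methyl group. N5 is one end, with a methyl group of its own and a double bond to N6. N2 is the other end, with a formal minus charge and a phenyl ring attached. That ring has a fluorine meta to the nitrogen. The second partner is bromoacetylene, a two-carbon triple bond with the bromine on C1 and the hydrogen on C8.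

What is new in the product is a five-membered ring of three nitrogens and two carbons, with no formal charges left. C1 now bears N5 and C8 now bears N2, and each keeps its bromine or hydrogen.

The numbers of 46 reactions of our own computing, each, as drawn, a 1,3-dipolar cycloaddition of an azimine to an alkyne, stand together on a card (a summary in numbers, counted over reactions of one class) of this reaction's class; all of them pair an azimine that bears methyl groups on its middle nitrogen and one end nitrogen and a group on the other, with a terminal alkyne; where a reaction has more than one path, the card counts the one that bonds the substituted carbon of the alkyne to the methyl-bearing end nitrogen of the dipole; their size: 15 to 19 non-hydrogen atoms in all. Measured from the separated molecules, every barrier here is an electronic energy at ωB97M-V/def2-TZVP//B3LYP-D3(BJ)/def2-SVP in the gas phase. The card's median barrier is 13.3 kcal/mol, and eight of ten of its barriers lie between 10.8 kcal/mol and 17.9 kcal/mol. The card checks itself: one member is left out and estimated by the median of the rest, and so each in turn; the mean miss is 2.4 kcal/mol, and for 48% of the members the estimate comes within two kcal/mol. Without this reaction in the count the card's median, its estimate, is 13.3 kcal/mol. 14.9 kcal/mol is the barrier from this reaction's own calculation. This barrier lies inside the span in which eight of ten of the card's barriers lie. The estimate is 1.6 kcal/mol too low; this miss is smaller than the card's mean error, 2.4 kcal/mol. At the saddle point, for N5-C1 eight of ten of the card's reactions have 2.08 Å to 2.27 Å, the card estimates 2.14 Å, and the calculation gives 2.11 Å; for N2-C8 eight of ten of the card's reactions have 2.05 Å to 2.25 Å, the card estimates 2.16 Å, and the calculation gives 2.22 Å. In the calculation N2-C8 is the longer of the two forming bonds; the estimate has them equally long to within 0.03 Å.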